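`CC[C:7]([O:4][CH2:6][CH:2]=[CH2:3])=[CH2:8]`

Six atoms carry every change in this step: C8, C7, O4, C6, C2 and C3. In the reactant `CC[C:7]([O:4][CH2:6][CH:2]=[CH2:3])=[CH2:8]` they stand in an open chain. C8 is doubly bonded to C7, C7 carries an ethyl group and O4, O4 is tied to the methylene C6, and C6 leads on to the vinyl pair C2 and C3. The product `CC[C:7](=[O:4])[CH2:8][CH2:3][CH:2]=[CH2:6]` has the same six atoms joined differently. What has to happen between the two drawings? C8-C3 forms and O4-C6 breaks. Around them, C7-O4 rises to a double bond, C6-C2 rises to a double bond, C8-C7 drops to a single bond and C2-C3 drops to a single bond. One bond is made, one is lost, and four change their order. At the saddle point the reacting atoms form a ring of six atoms, and its shape is a chair.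

That much comes from the structures. They leave the height of the barrier open, and a sceptic has to ask what a barrier means before accepting any figure for it. Which energy, counted from where, and at which level? The convention is this: unless something else is named, an energy here is an electronic energy at B3LYP-D3(BJ)/def2-SVP in the gas phase, and a barrier is counted from the reactant at its lowest located minimum. The saddle point and the minima on both sides were optimised at that same level; every other level named below is a single point on those structures.

How high is the climb at the geometry's own level? The optimised structures give a barrier of 27.7 kcal/mol in electronic energy above the reactant at its lowest located minimum at B3LYP-D3(BJ)/def2-SVP in the gas phase. And what stands on the far side? For the ketone the calculation finds a reaction energy in electronic energy between the separate, relaxed molecules of the two sides at B3LYP-D3(BJ)/def2-SVP in the gas phase that comes to -20.1 kcal/mol.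

How does the number read at another level with the same basis set? One answer is that going from B3LYP-D3(BJ)/def2-SVP to PBE0-D3(BJ)/def2-SVP//B3LYP-D3(BJ)/def2-SVP, in electronic energy in the gas phase, raises the barrier, counted from the reactant at its lowest located minimum, by 2.5 kcal/mol. The reaction energy has to be asked about as well, and here the single points yield a reaction energy in electronic energy between the separate, relaxed molecules of the two sides at PBE0-D3(BJ)/def2-SVP//B3LYP-D3(BJ)/def2-SVP in the gas phase that comes to -21.4 kcal/mol.

What of the next name in the row, still in that basis set? Here, going from B3LYP-D3(BJ)/def2-SVP to ωB97X-D/def2-SVP//B3LYP-D3(BJ)/def2-SVP, in electronic energy in the gas phase, raises the barrier, counted from the reactant at its lowest located minimum, by 6.2 kcal/mol. With the other basis set under that name, going from B3LYP-D3(BJ)/def2-SVP to ωB97X-D/6-311+G(d,p)//B3LYP-D3(BJ)/def2-SVP, in electronic energy in the gas phase, raises the barrier, counted from the reactant at its lowest located minimum, by 4.0 kcal/mol. For the remaining level, going from B3LYP-D3(BJ)/def2-SVP to ωB97M-V/def2-TZVP//B3LYP-D3(BJ)/def2-SVP, in electronic energy in the gas phase, raises the barrier, counted from the reactant at its lowest located minimum, by 4.8 kcal/mol.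

Shifts alone leave the reader to reconstruct the barriers. What are they, side by side? In full, with the saddle point and the minima on both sides kept as optimised at B3LYP-D3(BJ)/def2-SVP, the barrier in electronic energy above the reactant at its lowest located minimum in the gas phase comes to 27.7 kcal/mol at B3LYP-D3(BJ)/def2-SVP, 30.3 kcal/mol at PBE0-D3(BJ)/def2-SVP, 32.5 kcal/mol at ωB97M-V/def2-TZVP, 31.7 kcal/mol at ωB97X-D/6-311+G(d,p) and 33.9 kcal/mol at ωB97X-D/def2-SVP.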